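`C/[N:1]=[N+:8](\C)[N-:7]c1c(F)c(F)c(F)c(F)c1F.C[C:5]#[CH:9]`

Read the reacting atoms along the nitrogen chain of `C/[N:1]=[N+:8](\C)[N-:7]c1c(F)c(F)c(F)c(F)c1F`. N1 carries a methyl group, N8 in the middle carries a second methyl group and a formal positive charge, and N7 carries a formal negative charge and the pentafluorophenyl ring. Both members use this chain. Across from it stands an alkyne whose terminal carbon C9 bears hydrogen and whose internal carbon C5 bears the group that varies: methyl in `[CH:9]#[C:5]C`, trifluoromethyl in `[CH:9]#[C:5]C(F)(F)F`. The new bonds are N1-C5 and N7-C9. The product is a five-membered ring of three nitrogens and two carbons. The varied group sits directly on an atom that gains a bond.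

What does this one change do to the barrier? From the structures one would expect the nitrogen chain to have a high occupied orbital and to pair best with an alkyne whose empty orbital is low. The forecaster reasoned that a methyl group would push charge into the triple bond and raise that empty orbital. It reasoned that a trifluoromethyl group would lower the empty orbital and strengthen the overlap with the chain. The forecaster expected the trifluoromethyl group to make C9 the more electrophilic end, ready for the bond to N7. The forecaster judged that some cost in bending the alkyne would remain, but it judged the electronic gain to be the greater. The forecaster concluded that the trifluoromethyl member would have the lower barrier, and it expected a moderate gap.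

The level is ωB97M-V/def2-TZVP//B3LYP-D3(BJ)/def2-SVP in the gas phase and the energies are given in electronic energy, unless something else is named; a barrier is counted from the separated molecules. The blind forecast that the trifluoromethyl member would have the lower barrier holds: the barrier in electronic energy above the separated molecules at ωB97M-V/def2-TZVP//B3LYP-D3(BJ)/def2-SVP in the gas phase for the methyl member, 18.2 kcal/mol, is higher than that for the trifluoromethyl member, 11.8 kcal/mol. As for the size of that gap, the blind forecast of 3.0 kcal/mol for the gap by which the trifluoromethyl member would lie below the other, both barriers taken in electronic energy above the separated molecules at ωB97M-V/def2-TZVP//B3LYP-D3(BJ)/def2-SVP in the gas phase, came out 3.4 kcal/mol too small. Member against member, the barrier in electronic energy above the separated molecules at ωB97M-V/def2-TZVP//B3LYP-D3(BJ)/def2-SVP in the gas phase of the methyl member lies 6.4 kcal/mol above that of the trifluoromethyl member.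

Next comes the transition state of each member, taken one bond at a time. The varied group stands on C5. The bond to ask about now is N1-C5, and its partner is N7-C9 at the terminal carbon. N1-C5 at the transition state of the trifluoromethyl member, 2.08 Å, is shorter than N7-C9, 2.19 Å. Turning to methyl, N1-C5 at the transition state of the methyl member, 2.08 Å, is shorter than N7-C9, 2.20 Å.

How far have these bonds come in each member? The bond orders are of Wiberg's kind, in the IAO basis, at B3LYP-D3(BJ)/def2-SVP. The two members are about the same in the N1-C5 distance, the N7-C9 distance, the share of its change in bond order that N1-C5 has made and the share of its change in bond order that N7-C9 has made, all at the transition state. The transition state is early in both members.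

Where does the step end? Each member closes to its ring, `C[C:5]1=[CH:9][N:7](c2c(F)c(F)c(F)c(F)c2F)[N:8](C)[N:1]1C` with methyl on C5 and `C[N:1]1[C:5](C(F)(F)F)=[CH:9][N:7](c2c(F)c(F)c(F)c(F)c2F)[N:8]1C` with trifluoromethyl on C5. The reaction energy in electronic energy between the separate, relaxed molecules of the two sides at ωB97M-V/def2-TZVP//B3LYP-D3(BJ)/def2-SVP in the gas phase for the trifluoromethyl member, -57.3 kcal/mol, is lower than that for the methyl member, -51.3 kcal/mol.

One further pair of barriers remains to be set side by side. The barrier in electronic energy above the separated molecules at B3LYP-D3(BJ)/def2-SVP in the gas phase for the trifluoromethyl member, 5.1 kcal/mol, is lower than that for the methyl member, 12.1 kcal/mol.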